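Here is the problem as it is set. We take formaldehyde and a methyl imidate and let them exchange two groups: `[O:6]=[CH2:4].CO/[C:5](=[N:8]/[H])[CH3:9]>>CO[C:5]#[N:8].[OH:6][CH2:4][CH3:9]`. How high is the barrier, and what is the reaction energy? Bond orders (Wiberg, IAO basis) and IAO charges are ours, at B3LYP-D3(BJ)/def2-SVP on the geometries of the RGD1 data set. The saddle point and the energies are that set's own: electronic energies at B3LYP-D3/TZVP in the gas phase, each side as the set optimised it, each molecule on its own. The set assigned the saddle point to this reaction with a trained classifier, and it reports no path followed from it at a DFT level.

We begin with the drawn structures. C9 is the methyl carbon on C5, and H8 sits on N8. In the products C9 is bonded to C4 and the former H8 to O6, which gives ethanol. So C4-C9 forms and O6-H8 forms, while C9-C5 breaks and H8-N8 breaks. The carbonyl bond C4-O6 drops to a single bond. What remains of the imidate carries a triple bond between carbon and nitrogen. The reacting atoms C4, O6, H8, N8, C5 and C9 form a ring of six atoms at the transition state.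

What would one say from the structures alone? The forecaster reasoned that handing a methyl group from one carbon to another is intrinsically hard. It reasoned that C9 would be roughly five-coordinate and would have no lone pair to carry the electrons. The methoxy group on C5 was expected to help by stabilising positive character there. The forecaster thought that the heavy-atom motion should dominate, so C9-C5 should be strongly stretched. The hydrogen was expected to be only partly transferred, with H8-N8 stretched less than the methyl shift would suggest.

Now the height of the saddle point, for which the calculation gives a barrier of 74.2 kcal/mol above the separate reactants. The blind forecast of 85.0 kcal/mol for the barrier came out 10.8 kcal/mol too high. The two sides differ by a reaction energy of 9.4 kcal/mol, and for the way back we have a reverse barrier above the separate products that comes to 64.8 kcal/mol.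

Next we ask what the ring looks like, and the optimised saddle point has 2.07 Å for C4-C9 and 1.14 Å for O6-H8 and 2.04 Å for C9-C5 and 1.34 Å for H8-N8 at the transition state. On the methyl carbon's old bond: the forecast of 2.10 Å for C9-C5 came out 0.06 Å too long, which counts as a hit. For the hydrogen, the forecast of 1.15 Å for H8-N8 came out 0.19 Å too short. How far has each breaking bond come? At the transition state, H8-N8 and C9-C5 are about equally far along, and the transition state is central.

The answer: a barrier of 74.2 kcal/mol above the separate reactants at B3LYP-D3/TZVP; a reaction energy of 9.4 kcal/mol at B3LYP-D3/TZVP.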